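`[Rh+2:2]<-1<-2<-3<-4(<-[n:4]5c(-c6ccco6)cc(cc5-c5[cH:5]c(ccc5)O)-c5ccc(Cl)cc5)([O:1]C(C(C)(C)C)=[O:6])<-[cH]5[cH-]1[cH]2[cH]4[cH]53`

Next to the metal sits the pyridine nitrogen N4, with further groups beside it, all on view in this step: `[Rh+2:2]<-1<-2<-3<-4(<-[n:4]5c(-c6ccco6)cc(cc5-c5[cH:5]c(ccc5)O)-c5ccc(Cl)cc5)([O:1]C(C(C)(C)C)=[O:6])<-[cH]5[cH-]1[cH]2[cH]4[cH]53>>[Rh+2:2]<-1<-2<-3<-45(<-[O:1]=C([OH:6])C(C)(C)C)(<-[n:4]6c(-c7ccco7)cc(-c7ccc(Cl)cc7)cc6-c6cccc(O)[c:5]65)<-[cH]5[cH]4[cH]3[cH]1[cH-]25`

The ligands of Rh2 at the start include cyclopentadienyl and pivalate. An arrow marks a ligand atom that lends electrons to the metal, and arrows from neighbouring carbons stand together for one side-on hold. The neural network potential OrbMol v2 produced energies and coordinates.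

Now the rest of the drawing. The pyridine carries a furan ring on the carbon on one side of N4 and a hydroxyphenyl ring on the carbon on the other side, with a chlorophenyl ring on the carbon opposite N4. Find C5 in the hydroxyphenyl ring: it sits between the carbon joined to the pyridine and the carbon bearing the hydroxy group, and it bears H5. The pivalate holds Rh2 through O1, while its other oxygen, O6, hangs free.

What happens here is a carbon-hydrogen cleavage at rhodium in which a bound carboxylate takes the hydrogen.

In the drawing Rh2-C5 and H5-O6 form while C5-H5 breaks. Afterwards the pivalic acid stays on Rh2 through O1, and a new ring runs through Rh2, N4, the pyridine carbon, the aryl junction carbon and C5. At the start C5 is within reach of Rh2, a contact that is not drawn. The start is the form with one arm of the carboxylate free, and the cost of getting there from the chelate is left out.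

The drawing leaves a few things open, so here are my questions. How far has C5 travelled toward Rh2 by the saddle point? Has H5 already left C5 by then, or does O6 only just have hold of it? Does H5 cross in a line between C5 and O6? Does O1 stay put on the metal? How do the angles at Rh2 look? And what does the crossing cost?

Start with the metal. Rh2-C5 is 2.42 Å before the step, 2.19 Å at the transition state and 2.02 Å after the step. Next, the hydrogen. C5-H5 passes from 1.09 Å before the step to 1.23 Å in the transition state. At the transition state H5-O6 is 1.43 Å, after the step 0.98 Å. The angle C5-H5-O6 measures 168° at the transition state. Then the groups that stay on Rh2. Rh2-O1 passes from 2.02 Å through 2.06 Å at the saddle to 2.13 Å. At the saddle point the angle O1-Rh2-C5 comes to 97°. The angle N4-Rh2-C5 passes from 78° in the transition structure to 79° after the step.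

On to the energies.

OrbMol v2 approximates ωB97M-V/def2-TZVPD; a small network trained at that level on like steps corrected the electronic energies.

The complex is a cation with one charge, taken without a counterion.

Energies are gas-phase electronic energy, counted from the first minimum.

Going forward costs a 3.7 kcal/mol barrier.

The barrier belongs to one starting conformer.

The step ends 17.2 kcal/mol below its start. From the end point the system faces an activation barrier of 20.9 kcal/mol for the way back. The electronic energies include no zero-point energy, while a hydrogen moves in this step.

The earlier and later steps of the cycle were not computed.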